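Which bonds have to be made and broken on the way across `O=C1CC[N+:2](=[CH2:8])[N-:9]1.CS(=O)(=O)[C:1](C)=[CH2:4]>>CS(=O)(=O)[C@:1]1(C)[N:9]2C(=O)CC[N:2]2[CH2:8][CH2:4]1`?

The step drawn here, read from left to right, is a 1,3-dipolar cycloaddition of an azomethine imine to an alkene.

The new bonds are C8-C4 and N9-C1. C8-N2 drops to a single bond, and C4-C1 drops to a single bond.

What are the two molecules on the left? The azomethine imine is built on a five-membered ring of three carbons and two nitrogens. One ring carbon is a carbonyl carbon, and two methylene groups link it to N2. N2 bears the formal positive charge and carries the methylene carbon C8 outside the ring. N9 bears the formal negative charge and stands between N2 and the carbonyl carbon. In the alkene, C4 is a methylene end, and C1 bears a methyl group and a methylsulfonyl group.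

What stands on the right? The product is a single neutral molecule with two five-membered rings, which share the bond between the two nitrogens. The new ring holds C1, N9, N2, C8 and C4. Both formal charges are gone, and C8 and C4 are methylene groups of that ring. C1 bears four different groups and is drawn with one defined configuration.

Both levels are run on one set of geometries, from B3LYP-D3(BJ)/def2-SVP; the energies are electronic, in the gas phase; a reaction energy is the difference between the separate, relaxed molecules of the two sides.

For this step the calculation gives a reaction energy of -41.3 kcal/mol at B3LYP/def2-SVP and of -53.1 kcal/mol at B3LYP-D3(BJ)/def2-SVP; that is a shift of -11.8 kcal/mol.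

In this class, with 238 steps counted, the shift has a median of -8.8 kcal/mol, eight of ten from -10.7 kcal/mol to -7.3 kcal/mol; this step, one of those counted, lies under that span.

On a further step of the class, take 8.8 kcal/mol off the value at B3LYP/def2-SVP, and the result estimates that step's reaction energy at B3LYP-D3(BJ)/def2-SVP, with a margin of 1.9 kcal/mol, that span's farthest reach from its median; what the margin covers is the shift's spread among the counted steps, not the error of either level.

For this step the rule yields -41.3 kcal/mol less 8.8 kcal/mol, that is -50.1 kcal/mol; the calculation at B3LYP-D3(BJ)/def2-SVP has -53.1 kcal/mol, 3.0 kcal/mol away, outside the margin. B3LYP-D3(BJ)/def2-SVP puts this step's reaction energy too low: on the same geometries ωB97M-V/def2-TZVP gives -49.5 kcal/mol.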